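`C1CC([C:1]([CH2:6][C:5](=[O:3])[O-:4])=[O:9])C1`

What sits around the reacting atoms? C6 is a methylene carbon between two carbonyl carbons: C5 carries O3 and O4 as a carboxylate with its negative charge, and C1 carries O9 as a ketone. C1 also bears a four-membered carbon ring. The reaction as drawn is `C1CC([C:1]([CH2:6][C:5](=[O:3])[O-:4])=[O:9])C1>>[O:3]=[C:5]=[O:4].C1CC([C:1](=[CH2:6])[O-:9])C1`.

As drawn, from left to right, this step is a loss of carbon dioxide from a beta-keto carboxylate.

Which bonds change in the drawing? C5-C6 breaks, and C5 leaves with O3 and O4 as carbon dioxide. C5-O4 and C6-C1 each rise to a double bond and C1-O9 drops to a single bond, which puts the negative charge on O9 in the product as drawn.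

What should this cost? The forecaster reasoned that the ketone on C1 would accept the charge developing on C6. The forecaster judged that the cyclobutyl ring would neither help nor seriously hinder the step. The barrier should come from stretching the bond between C5 and C6 while charge migrates from the carboxylate oxygens to O9. The forecaster expected the surrounding medium to stabilise the reactant at least as well as the products, and it expected little electronic driving force. The forecaster reasoned that the gain from releasing a gas would count for nothing in an electronic energy. It expected the products to lie uphill of the reactant.

How high is the climb, then? Unless something else is named, an energy here is an electronic energy at ωB97M-V/def2-TZVP on geometries from B3LYP-D3(BJ)/ma-def2-SVP (with p functions on hydrogen) in a conductor-like polarizable continuum model of water and a barrier is counted from the reactant at its lowest located minimum; the geometries were optimised in that medium too. The calculation finds a 24.3 kcal/mol barrier at ωB97M-V/def2-TZVP//B3LYP-D3(BJ)/ma-def2-SVP (with p functions on hydrogen) in a conductor-like polarizable continuum model of water, in electronic energy, above the reactant at its lowest located minimum. The blind forecast of 26.0 kcal/mol for the barrier in electronic energy above the reactant at its lowest located minimum at ωB97M-V/def2-TZVP//B3LYP-D3(BJ)/ma-def2-SVP (with p functions on hydrogen) in a conductor-like polarizable continuum model of water turned out 1.7 kcal/mol too high, which counts as a hit.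

What happens once the motion of the nuclei enters the count? Zero-point motion comes in next, and the calculation arrives at a 21.8 kcal/mol barrier at ωB97M-V/def2-TZVP//B3LYP-D3(BJ)/ma-def2-SVP (with p functions on hydrogen) in a conductor-like polarizable continuum model of water, in electronic energy with zero-point energy, above the reactant at its lowest located minimum. Enthalpy comes after it, as a 22.1 kcal/mol barrier at ωB97M-V/def2-TZVP//B3LYP-D3(BJ)/ma-def2-SVP (with p functions on hydrogen) in a conductor-like polarizable continuum model of water, in enthalpy, above the reactant at its lowest located minimum. Free energy then stands at a 22.2 kcal/mol barrier at ωB97M-V/def2-TZVP//B3LYP-D3(BJ)/ma-def2-SVP (with p functions on hydrogen) in a conductor-like polarizable continuum model of water, in free energy (harmonic, 1 atm), above the reactant at its lowest located minimum. Changing the standard state brings a 22.2 kcal/mol barrier at ωB97M-V/def2-TZVP//B3LYP-D3(BJ)/ma-def2-SVP (with p functions on hydrogen) in a conductor-like polarizable continuum model of water, in free energy (harmonic, 1 M), above the reactant at its lowest located minimum.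

The treatment of low modes after Grimme gives each vibration an entropy between that of a harmonic oscillator and that of a free rotor, closer to the rotor the softer the vibration, while zero-point energy and enthalpy stay harmonic. This treatment yields a 21.9 kcal/mol barrier at ωB97M-V/def2-TZVP//B3LYP-D3(BJ)/ma-def2-SVP (with p functions on hydrogen) in a conductor-like polarizable continuum model of water, in free energy (low modes after Grimme, 1 atm), above the reactant at its lowest located minimum. With the standard state changed once more, the saddle point stands at a 21.9 kcal/mol barrier at ωB97M-V/def2-TZVP//B3LYP-D3(BJ)/ma-def2-SVP (with p functions on hydrogen) in a conductor-like polarizable continuum model of water, in free energy (low modes after Grimme, 1 M), above the reactant at its lowest located minimum.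

From where does the count start? Each barrier so far begins at the reactant at its lowest located minimum. The minimum at the reactant end of the path is a starting point of its own. Counted from there, the calculation shows a 24.3 kcal/mol barrier at ωB97M-V/def2-TZVP//B3LYP-D3(BJ)/ma-def2-SVP (with p functions on hydrogen) in a conductor-like polarizable continuum model of water, in electronic energy, above the minimum at the reactant end of the path.

Where does the step lead? The path ends on a reaction energy of 21.7 kcal/mol at ωB97M-V/def2-TZVP//B3LYP-D3(BJ)/ma-def2-SVP (with p functions on hydrogen) in a conductor-like polarizable continuum model of water, in electronic energy, between the minima at the two ends of the path. The same two minima also show a reaction energy of 24.2 kcal/mol at B3LYP-D3(BJ)/ma-def2-SVP (with p functions on hydrogen) in a conductor-like polarizable continuum model of water, in electronic energy, between the minima at the two ends of the path. The two sides show a reaction energy of 24.8 kcal/mol at ωB97M-V/def2-TZVP//B3LYP-D3(BJ)/ma-def2-SVP (with p functions on hydrogen) in a conductor-like polarizable continuum model of water, in electronic energy, between the separate, relaxed molecules of the two sides. The blind forecast of 3.0 kcal/mol for the reaction energy in electronic energy between the separate, relaxed molecules of the two sides at ωB97M-V/def2-TZVP//B3LYP-D3(BJ)/ma-def2-SVP (with p functions on hydrogen) in a conductor-like polarizable continuum model of water turned out 21.8 kcal/mol too low.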